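Start with what the forecaster could see, and what not. It had the two drawn structures, the list of bonds that change, and the method that was going to be applied. It had no energy, no length and no bond order. You are in the same position for the next few minutes, so look at the drawing with me.

The reactant is `C#C/[C:3](C)=[CH:7]\[NH:2]C(=C)N`. N2 is bonded to C7, and C7 is doubly bonded to C3. C3 carries a methyl group and an ethynyl group. N2 carries a hydrogen and a vinyl group that bears an amino group. The product is `C#C[C@:3]1(C)[CH-:7][N@@H+:2]1C(=C)N`. What has happened? N2-C3 forms, and N2, C7 and C3 now make a three-membered ring. As drawn, N2 has a formal positive charge and C7 a formal negative one. C3-C7 drops to a single bond. No bond breaks.

How did the forecaster get from there to its guesses? The forecaster reasoned that the product should lie high above the reactant, since charge is separated and conjugation is given up. It thought that the negative charge on C7 would have no group to spread into, because the ethynyl group sits on C3. In the forecaster's view the amino-substituted vinyl group on N2 would work against positive charge there. The forecaster concluded that the transition state should be late, with the ring mostly closed and the charges mostly developed. It reasoned that the new bond would then stand past the midpoint between the open separation and the finished bond. The forecaster expected the barrier to be nearly the whole climb to the product plus an additional hump.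

Now to the calculation, geometry first. At the saddle point the reacting atoms form a ring of three atoms, and the optimised structure has an N2-C3 distance of 1.83 Å at the transition state. The forecast of 1.85 Å for N2-C3 came out 0.02 Å too long, which counts as a hit. For reference, the closed ring shows an N2-C3 distance of 1.51 Å at the product end of the path.

How far along is the bond by another yardstick? A word on terms: by bond order is meant the Wiberg bond order in the IAO basis, by charge the IAO charge, at B3LYP-D3(BJ)/def2-SVP. On that scale you find an N2-C3 bond order of 0.52 at the transition state, and N2-C3 stands at 57% of its change in bond order. Its two ring neighbours show a C3-C7 bond order of 1.10 and an N2-C7 bond order of 1.01. As for the course of the path, the path has a single stage. Where on it does the saddle point sit? The blind forecast that the transition state would be late does not hold: this is a central transition state.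

That leaves the energies, and a convention for them: what follows is electronic energy at ωB97M-V/def2-TZVP on geometries from B3LYP-D3(BJ)/def2-SVP in the gas phase wherever nothing else is named, with each barrier counted from the minimum at the reactant end of the path. The product end comes with a reaction energy in electronic energy between the minima at the two ends of the path at ωB97M-V/def2-TZVP//B3LYP-D3(BJ)/def2-SVP in the gas phase that comes to 65.9 kcal/mol. How high is the climb? The calculation gives an 81.6 kcal/mol barrier in electronic energy above the minimum at the reactant end of the path at ωB97M-V/def2-TZVP//B3LYP-D3(BJ)/def2-SVP in the gas phase. On this count the blind forecast of 58.0 kcal/mol for the barrier in electronic energy above the minimum at the reactant end of the path at ωB97M-V/def2-TZVP//B3LYP-D3(BJ)/def2-SVP in the gas phase came out 23.6 kcal/mol too low.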